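Question: how does the ring closure `C[N:1]=[O:3].N/[N:7]=[N:5]/O>>C[N:1]1[O:3][N:7](N)[N:5]1O` run along its path, where does its transition state lie, and how high is the barrier?

The structures come first. In `C[N:1]=[O:3]` the atom N1 carries a methyl group and is doubly bonded to O3, which has no further neighbour. In `N/[N:7]=[N:5]/O` the atom N7 carries an amino group and N5 a hydroxy group, and a double bond joins the two. The product `C[N:1]1[O:3][N:7](N)[N:5]1O` is a ring of four atoms, three nitrogens and one oxygen. The bonds N1-N5 and O3-N7 form. The bond N1-O3 drops to a single bond. The bond N5-N7 drops to a single bond as well. At the transition state the reacting atoms form a ring of four.

What would one expect from these drawings alone? The forecaster reasoned that the nitroso group is polarised, with N1 as its electrophilic end and O3 as its nucleophilic end. The forecaster thought that the amino group on N7 pushes density through the double bond onto N5 and, mistakenly, that the hydroxy group feeds N5 too, when in fact that group's π donation runs the other way, towards N7. It reasoned that N5 would therefore be the nucleophilic end of its partner and would reach for N1 before anything else happened. Once that contact was made, O3 was expected to swing onto N7 and close the ring. The forecaster pictured a single transition state on a path that would nevertheless run in two stages. For the barrier, the forecaster argued that a small ring and two spent double bonds should cost energy, while the polarity and the donor groups should give some of it back. The forecaster judged that the transition state should be central, since one bond would be advanced there and the other only starting.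

Now the path itself, from the reactant end. Two conventions apply throughout: energies are given in electronic energy at B3LYP-D3(BJ)/def2-SVP in the gas phase, unless something else is named, and a barrier is counted from the complex of the two partners, and the bond orders are of Wiberg's kind, in the IAO basis and the charges are IAO charges. The thing to look at on the way up is the pair of new contacts across the ring. 24% into the stretch of the path in which the bonds change, the electronic energy at B3LYP-D3(BJ)/def2-SVP in the gas phase stands at 25.7 kcal/mol above the complex of the two partners; N1-N5 is 2.01 Å long (bond order 0.24), O3-N7 is 2.66 Å long (0.05).

Next comes the top of the profile. The saddle point stands for a barrier of 60.6 kcal/mol in electronic energy above the complex of the two partners at B3LYP-D3(BJ)/def2-SVP in the gas phase. A single-point energy on the same geometry yields a barrier of 60.8 kcal/mol in electronic energy above the complex of the two partners at ωB97M-V/def2-TZVP//B3LYP-D3(BJ)/def2-SVP in the gas phase. On the height, the blind forecast of 30.0 kcal/mol for the barrier in electronic energy above the complex of the two partners at B3LYP-D3(BJ)/def2-SVP in the gas phase lies 30.6 kcal/mol under the calculated value.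

Where on the path is this summit? The transition state lies at 72% of the stretch of the path in which the bonds change, and N1-N5 is further along than O3-N7 at the transition state. The blind forecast that the transition state would be central does not hold: judged by how far the bond changes have come, the transition state is late.

Beyond the summit the contact to watch is that between oxygen and nitrogen, near the product end of the stretch. 98% into the stretch of the path in which the bonds change, the electronic energy at B3LYP-D3(BJ)/def2-SVP in the gas phase stands at 58.1 kcal/mol above the complex of the two partners; N1-N5 is 1.44 Å long (bond order 0.99), O3-N7 is 1.68 Å long (0.72).

Which of the two new bonds changes before the other? Each has its own midpoint: N1-N5 reaches half of its change at 40% of the stretch of the path in which the bonds change, whereas O3-N7 reaches half of its change at 71% of that stretch. Turning to the sequence: the blind forecast that N1-N5 would change before O3-N7 along the path holds: along the path O3-N7 lags behind N1-N5.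

There remains the number of stages. The forecast that the path would run in two stages does not hold: along the path the bonds change in one stage.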